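Student: When someone quotes the barrier for this cycloaddition, which number do they mean?

Tutor: Let us begin with the drawn structures. The diene is `Br[c:2]1[cH:3][cH:9]o[cH:1]1`, a five-membered ring with one oxygen. C1 and C9 are the two carbons next to that oxygen, and the bromine sits on C2, next to C1. The other molecule is `C/[CH:5]=[CH:6]/C=O`. C5 bears the methyl group and C6 bears the aldehyde group. Two bonds form, C9-C5 and C1-C6, and the reacting atoms make a ring of six atoms at the transition state, which is endo with the aldehyde s-cis. The product is `C[C@H:5]1[C@H:6](C=O)[C@H:1]2O[C@@H:9]1[CH:3]=[C:2]2Br`, with an oxygen bridge and the bromine still on C2.

What would one say from the structures alone? The forecaster reasoned that the diene gives up the special stabilisation of its ring, so the reaction should release only a little energy. It thought the bridged product would carry an extra cost of its own. The forecaster argued that the aldehyde group should help the alkene react, while the methyl group on C5 was expected to work against that a little. The bromine was thought to temper the diene slightly. The climb was therefore expected to be of middling height.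

Now an energy needs a convention: what follows is electronic energy at ωB97M-V/def2-TZVP on geometries from B3LYP-D3(BJ)/def2-SVP in the gas phase wherever nothing else is named, with each barrier counted from the separated molecules. On that footing the saddle point stands for a 20.5 kcal/mol barrier in electronic energy above the separated molecules at ωB97M-V/def2-TZVP//B3LYP-D3(BJ)/def2-SVP in the gas phase. On the height of the climb, the blind forecast of 19.0 kcal/mol for the barrier in electronic energy above the separated molecules at ωB97M-V/def2-TZVP//B3LYP-D3(BJ)/def2-SVP in the gas phase lies 1.5 kcal/mol under the calculated value and counts as a hit. For the energy of the whole reaction the calculation gives a reaction energy in electronic energy between the separate, relaxed molecules of the two sides at ωB97M-V/def2-TZVP//B3LYP-D3(BJ)/def2-SVP in the gas phase that comes to -12.1 kcal/mol. The blind forecast of -8.0 kcal/mol for the reaction energy in electronic energy between the separate, relaxed molecules of the two sides at ωB97M-V/def2-TZVP//B3LYP-D3(BJ)/def2-SVP in the gas phase lies 4.1 kcal/mol over the calculated value.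

That is one answer, and the same saddle point has others. The starting point of the count comes next. The two molecules can meet in a complex, and from there one finds a 24.1 kcal/mol barrier in electronic energy above the complex of the two partners at ωB97M-V/def2-TZVP//B3LYP-D3(BJ)/def2-SVP in the gas phase. At the geometry's own level, counted from the complex of the two partners the barrier in electronic energy at B3LYP-D3(BJ)/def2-SVP in the gas phase is 6.0 kcal/mol higher than counted from the separated molecules. Keep basis-set superposition in mind: with a double-zeta basis, partners that sit close use each other's basis functions, so the complex and the saddle point both come out a few kcal/mol too low relative to the separated molecules.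

Then comes the level of theory, on unchanged geometries: the barrier in electronic energy above the separated molecules in the gas phase, always with the saddle point and the minima on both sides as optimised at B3LYP-D3(BJ)/def2-SVP, comes to 15.8 kcal/mol at B3LYP-D3(BJ)/def2-SVP, 17.1 kcal/mol at M06-2X/6-31G(d), 12.7 kcal/mol at PBE0-D3(BJ)/def2-SVP and 20.5 kcal/mol at ωB97M-V/def2-TZVP. As shifts, set against B3LYP-D3(BJ)/def2-SVP, M06-2X/6-31G(d)//B3LYP-D3(BJ)/def2-SVP raises the barrier, counted from the separated molecules, by 1.3 kcal/mol, both in electronic energy in the gas phase. Likewise, set against B3LYP-D3(BJ)/def2-SVP, PBE0-D3(BJ)/def2-SVP//B3LYP-D3(BJ)/def2-SVP lowers the barrier, counted from the separated molecules, by 3.0 kcal/mol, both in electronic energy in the gas phase.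

The medium closes the tour. For the one solvent, going from the gas phase to the SMD (solvation model based on density) continuum model of acetonitrile at B3LYP-D3(BJ)/def2-SVP, in electronic energy, moves the barrier, counted from the separated molecules, by 0.3 kcal/mol, which counts as about the same. For the other, going from the gas phase to the SMD (solvation model based on density) continuum model of toluene at B3LYP-D3(BJ)/def2-SVP, in electronic energy, moves the barrier, counted from the separated molecules, by 0.7 kcal/mol, which counts as about the same.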